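How high is the barrier for closing this cation into a ring, and how much does that number depend on the kind of calculation behind it?

Let us begin with what the drawing gives us: `FC(F)(F)[C:1]([CH+][C:5](Cl)=[CH2:7])=[CH2:4]>>FC(F)(F)[C:1]1=C[C+:5](Cl)[CH2:7][CH2:4]1`. On the left, C1 carries the trifluoromethyl group and C5 carries a chlorine atom, and between them stands a central carbon that bears one hydrogen and the formal positive charge. The step drawn here, read from left to right, is a 4 pi electrocyclic ring closure of a pentadienyl cation.

Now walk along the reactant. Five carbons stand in a row: C4, C1, the central carbon, C5 and C7. C4 and C7 are the two ends, and each is a methylene end, joined by a double bond to its neighbour: C4 to C1, and C7 to C5. Neither end carries any substituent beyond its two hydrogens. The two substituents therefore sit one atom in from each end, and the chain is unsymmetrical as drawn.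

Which bonds change? The two ends meet: C7-C4 forms, a new carbon-carbon single bond. Nothing breaks. C7-C5 drops to a single bond, and C1-C4 drops to a single bond.

The product, `FC(F)(F)[C:1]1=C[C+:5](Cl)[CH2:7][CH2:4]1`, holds a five-membered carbon ring. C4 and C7 are now neighbouring methylene groups of that ring, a double bond joins C1 to the former central carbon, and the formal positive charge stands on C5, beside its chlorine.

Barriers from the reactant at its lowest located minimum, in electronic energy, in the gas phase, on geometries optimised at B3LYP-D3(BJ)/def2-SVP. At B3LYP-D3(BJ)/def2-SVP this step's barrier is 8.5 kcal/mol, at B3LYP-D3(BJ)/def2-TZVP 7.7 kcal/mol: a move by -0.8 kcal/mol. Eight of ten of the 188 steps of its class computed alike show a move between -0.8 kcal/mol and +0.4 kcal/mol, with a median of 0.0 kcal/mol: this step lies at the lower edge of that span. The class's median move, 0.0 kcal/mol, is small: what counts on a next step of this class computed alike is the allowance: the barrier at B3LYP-D3(BJ)/def2-SVP with the median added came within 0.8 kcal/mol of the barrier at B3LYP-D3(BJ)/def2-TZVP in eight of ten or more of these steps. For this step too the sum came within the allowance: 8.5 kcal/mol, 0.8 kcal/mol from its barrier at B3LYP-D3(BJ)/def2-TZVP; with nothing added the two barriers lie 0.8 kcal/mol apart; this step is one of the 188 steps counted.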